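Start with what is drawn. The diene is `C=CC(=C)OC(C)=O`, with labels `CC(=O)O[C:3]([CH:5]=[CH2:7])=[CH2:4]`. Its four reacting carbons run C4, C3, C5, C7, and the two ends, C4 and C7, are plain methylene carbons. The acetoxy group hangs by its oxygen on C3, an inner carbon of the diene, next to C4. The partner is `C=C[N+](=O)[O-]`, with labels `O=[N+]([O-])[CH:9]=[CH2:2]`: a two-carbon alkene whose C9 bears the nitro group and whose C2 is a bare methylene end.

The product, `CC(=O)O[C:3]1=[CH:5][CH2:7][C@@H:9]([N+](=O)[O-])[CH2:2][CH2:4]1`, says how the two are joined. C7-C9 forms and C4-C2 forms, so the carbon with the nitro group ends up bonded to the diene end that lies away from the acetoxy carbon. C7-C5, C3-C4 and C9-C2 each drop to a single bond, and C5-C3 rises to a double bond. The acetoxy group then stands on a ring double bond, and the ring as drawn is a cyclohexene.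

At the saddle point the reacting atoms form a ring of six, and the approach is endo. That saddle point, and the minima on both sides of it, were optimised at B3LYP-D3(BJ)/def2-SVP in the gas phase; every other level here is a single point on those same geometries.

For somebody who wants to read a barrier out of a paper, the open questions are practical ones. How high is this barrier at the geometry's own level? What do the other levels make of it? How much energy does ring closure give back at each level? And by how much does each barrier differ from the first one?

A word on conventions comes before any energy: unless something else is named, an energy here is an electronic energy at B3LYP-D3(BJ)/def2-SVP in the gas phase, and a barrier is counted from the separated molecules.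

On the barriers, on the geometries optimised at B3LYP-D3(BJ)/def2-SVP, the saddle point's and those of the minima on both sides, the barrier in electronic energy above the separated molecules in the gas phase comes to 5.8 kcal/mol at B3LYP-D3(BJ)/def2-SVP, 15.0 kcal/mol at B3LYP/6-31G(d), 10.2 kcal/mol at B3LYP-D3(BJ)/def2-TZVP, 12.0 kcal/mol at M06-2X/def2-TZVP, 4.1 kcal/mol at PBE0-D3(BJ)/def2-SVP and 7.4 kcal/mol at PBE0-D3(BJ)/def2-TZVP.

Now the reaction energies, in the same order of levels. The geometry's own level gives a -51.9 kcal/mol reaction energy in electronic energy between the separate, relaxed molecules of the two sides at B3LYP-D3(BJ)/def2-SVP in the gas phase. Next stands a -45.5 kcal/mol reaction energy in electronic energy between the separate, relaxed molecules of the two sides at B3LYP/6-31G(d)//B3LYP-D3(BJ)/def2-SVP in the gas phase. With the triple-zeta basis the result is a -45.1 kcal/mol reaction energy in electronic energy between the separate, relaxed molecules of the two sides at B3LYP-D3(BJ)/def2-TZVP//B3LYP-D3(BJ)/def2-SVP in the gas phase. Then comes a -51.4 kcal/mol reaction energy in electronic energy between the separate, relaxed molecules of the two sides at M06-2X/def2-TZVP//B3LYP-D3(BJ)/def2-SVP in the gas phase. The remaining two levels yield a -62.0 kcal/mol reaction energy in electronic energy between the separate, relaxed molecules of the two sides at PBE0-D3(BJ)/def2-SVP//B3LYP-D3(BJ)/def2-SVP in the gas phase and a -56.7 kcal/mol reaction energy in electronic energy between the separate, relaxed molecules of the two sides at PBE0-D3(BJ)/def2-TZVP//B3LYP-D3(BJ)/def2-SVP in the gas phase.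

What is left is the distance of each barrier from that of the geometry's own level. In electronic energy in the gas phase, the change from B3LYP-D3(BJ)/def2-SVP to B3LYP/6-31G(d)//B3LYP-D3(BJ)/def2-SVP raises the barrier, counted from the separated molecules, by 9.2 kcal/mol. In electronic energy in the gas phase, the change from B3LYP-D3(BJ)/def2-SVP to B3LYP-D3(BJ)/def2-TZVP//B3LYP-D3(BJ)/def2-SVP raises the barrier, counted from the separated molecules, by 4.4 kcal/mol. In electronic energy in the gas phase, the change from B3LYP-D3(BJ)/def2-SVP to M06-2X/def2-TZVP//B3LYP-D3(BJ)/def2-SVP raises the barrier, counted from the separated molecules, by 6.2 kcal/mol. In electronic energy in the gas phase, the change from B3LYP-D3(BJ)/def2-SVP to PBE0-D3(BJ)/def2-SVP//B3LYP-D3(BJ)/def2-SVP lowers the barrier, counted from the separated molecules, by 1.6 kcal/mol. In electronic energy in the gas phase, the change from B3LYP-D3(BJ)/def2-SVP to PBE0-D3(BJ)/def2-TZVP//B3LYP-D3(BJ)/def2-SVP raises the barrier, counted from the separated molecules, by 1.6 kcal/mol.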